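The dimethoxyboryl member: `O=c1o[cH:4][cH:7][cH:1][c:5]1Cl.COB(OC)[C:8]#[CH:2]>>COB(OC)[C:8]1=[CH:2][C@@H:4]2OC(=O)[C@@:5]1(Cl)[CH:1]=[CH:7]2`

The hydrogen member: `O=c1o[cH:4][cH:7][cH:1][c:5]1Cl.[CH:8]#[CH:2]>>O=C1O[C@@H:4]2[CH:7]=[CH:1][C@@:5]1(Cl)[CH:8]=[CH:2]2`

The two reactions shown share their class: either one, taken from left to right as drawn, is a Diels-Alder reaction of a 2-pyrone with an alkyne.

Same in both, left-hand side: the chlorinated pyrone `O=c1o[cH:4][cH:7][cH:1][c:5]1Cl`, its ring running from the carbonyl carbon through the ring oxygen to C4, C7, C1 and C5, with chlorine on C5. Its partner is an alkyne, C8 triply bonded to C2, with a hydrogen on C2. Right-hand side: one bicyclic molecule per member. The changes are the same for both, so I note them once. Two bonds form, C5-C8 and C4-C2. C8-C2 is triple on the left-hand side and double on the right-hand side. C1-C7 rises to a double bond. C5-C1 drops to a single bond, and C7-C4 drops to a single bond. Nothing is gone outright: every bonded pair of atoms on the left-hand side is still bonded on the right-hand side. C5 now carries chlorine, C1, C8 and the carbonyl carbon. C4 carries the ring oxygen, C7, C2 and a hydrogen. The carbonyl carbon and ring oxygen now bridge C5 and C4 across a new carbon ring of C5, C8, C2, C4, C7 and C1.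

The one thing that differs is the group on C8: dimethoxyboryl, bound through boron, in the dimethoxyboryl member, and a hydrogen in the hydrogen member. Left-hand side: it stands on the alkyne carbon C8. Right-hand side: it stands on C8 still, now a doubly bonded ring carbon joined to C5. Either way it sits directly on an atom whose bonds change, with the two methoxy groups of the boryl group further off.

Two reaction energies within 1.0 kcal/mol of each other are too close to call; otherwise the more negative one is named as the lower; gas phase and electronic energy are common to the four reaction energies; the same structures, those optimised at B3LYP-D3(BJ)/def2-SVP, are used at both levels; right-hand side less left-hand side, taken between the separate, relaxed molecules of the two sides: that is either member's reaction energy.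

The reaction energies at B3LYP/def2-SVP are -22.2 kcal/mol (the dimethoxyboryl member) and -30.1 kcal/mol (the hydrogen member): the hydrogen member is lower in reaction energy by 7.9 kcal/mol.

For the reaction energy at B3LYP-D3(BJ)/def2-SVP the calculation returns -33.2 kcal/mol for the dimethoxyboryl member and -36.8 kcal/mol for the hydrogen member: the hydrogen member is lower in reaction energy by 3.6 kcal/mol.

The difference, the hydrogen member's reaction energy less the dimethoxyboryl member's, is itself a reaction energy: that of a formal exchange, the hydrogen member's reaction run forwards and the dimethoxyboryl member's run backwards.

As the level changes, the dimethoxyboryl member's reaction energy shifts by -11.0 kcal/mol, the hydrogen member's by -6.7 kcal/mol; the difference was -7.9 kcal/mol and becomes -3.6 kcal/mol: a change of 4.3 kcal/mol.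

For this class the count runs over 533 pairs, which draw on 315 reactions: 1.1 kcal/mol is the median size of a difference's change, 8.9 kcal/mol that of a reaction energy's shift; in eight pairs out of ten the change is 2.3 kcal/mol or less; for the 419 pairs that can be ranked at B3LYP/def2-SVP, the ranking at B3LYP-D3(BJ)/def2-SVP is the same in 364, reversed in 4 and too close to call in 51; that count includes this pair.

In the case of one more pair from this class, take the difference as it stands at B3LYP/def2-SVP and use that value at B3LYP-D3(BJ)/def2-SVP: eight pairs out of ten stay within 2.3 kcal/mol; the lower member stays the lower in 364 of 419 pairs that can be ranked; the 1.1 kcal/mol of a difference compares with 8.9 kcal/mol for a reaction energy on its own: at least double; the accuracy of either level is not what these counts test.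

This pair: a change of 4.3 kcal/mol in the difference, outside the 2.3 kcal/mol that covers eight pairs in ten; and the hydrogen member keeps the lower reaction energy from B3LYP/def2-SVP to B3LYP-D3(BJ)/def2-SVP.

How often such an estimate holds was counted on some computed cases of the class; for further cases it may hold less often.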